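Groups at the reacting atoms, straight off the drawing `CC(=O)OCC1CC[C:2](=[O+:8][O-:5])[CH2:6]C1>>CC(=O)OC[C@@H]1CC[C:2]([O:8][OH:5])=[CH:6]C1`: C2 is a ring carbon double-bonded to O8, which carries the formal plus charge and is singly bonded to O5, the end oxygen with the formal minus charge. Next to C2 stands C6, a ring methylene carbon, and H6 is one of its two hydrogens. C2 has one further neighbour, another ring methylene, and C6 has one too. The ring is six-membered, all carbon. Across it from C2, a ring carbon bears an acetoxymethyl side chain: an acetate ester tied through its single-bonded oxygen to a methylene group. As drawn, from left to right, this step is a 1,4-shift of a hydrogen from the syn alkyl group of a carbonyl oxide to its end oxygen. Tracking the labels: H6-C6 breaks and H6-O5 forms, while in the same step C6-C2 rises to a double bond and C2-O8 drops to a single bond. What is new in the product is an uncharged hydroperoxy group on an alkene carbon: O5 now bears the former H6, C2 bears O8, and C6 bears one hydrogen. One level throughout, B3LYP-D3(BJ)/def2-SVP, geometries and harmonic frequencies included; 298.15 K, an ideal gas at 1 atm; in this class one molecule passes through the saddle point; each barrier is taken from the reactant at its lowest located minimum. From electronic to Gibbs free energy a barrier adds three changes: zero-point energy, thermal enthalpy, and entropy times minus the temperature. In free energy the barrier of this step reads 12.9 kcal/mol, in electronic energy 15.3 kcal/mol: they differ by the correction, -2.4 kcal/mol. 63 steps counted for the class: a median correction of -2.4 kcal/mol, four in five between -3.4 kcal/mol and -2.0 kcal/mol; this step's correction lies inside that range. Expect a further step's barrier in free energy to be its electronic barrier less 2.4 kcal/mol, with a margin of 1.0 kcal/mol, as in at least four of five counted steps of the class. On this step the rule predicts 12.9 kcal/mol, the calculation finds 12.9 kcal/mol, 0.0 kcal/mol away, inside the margin.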